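Student: How do I work through this step from the structures alone?

Tutor: Where between reactant and product does the transition state lie, and what does it cost to reach it? Start from the drawing: `COC[C@@:1]1([N+:9](=[O:2])[O-:5])CCCCC[CH2:4]1>>COC[C:1]1=[CH:4]CCCCC1.[N:9](=[O:2])[OH:5]`.

The step drawn here, read from left to right, is a five-centre loss of nitrous acid from a nitroalkane.

The reactant holds a seven-membered ring. C1 carries the nitro group, with N9 positive and O5 negative as drawn, and also a methoxymethyl side chain. Its ring neighbour C4 carries H4. Comparing the two sides, H4-C4 and C1-N9 break, H4-O5 forms, and C4-C1 rises to a double bond.

Do these changes belong to a single passage over the barrier, or is there a stop on the way? The path runs in one stage.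

What do the reacting bonds look like at the saddle point? The optimised structure has lengths of 1.30 Å for H4-O5 and 1.34 Å for H4-C4 and 2.31 Å for C1-N9 at the transition state. For comparison, the path starts with H4-C4 measuring 1.10 Å at the reactant end of the path and C1-N9 measuring 1.56 Å.

How far has each bond come? By bond order is meant the Wiberg bond order in the IAO basis, by charge the IAO charge, at B3LYP-D3(BJ)/def2-SVP. H4-O5 has covered 53% of the way to its product bond order at the transition state, and H4-C4 has covered 53% of the way to its product bond order. C1-N9 has covered 78% of the way to its product bond order, and at the transition state, H4-C4 is less advanced than C1-N9.

And the ring bond between the two carbons? The saddle point has C4-C1 with a bond order of 1.39 at the transition state.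

What of the charge on the nitrogen? The path opens with 0.54 e on N9 at the reactant end of the path and reaches 0.26 e on N9 at the transition state.

Now the position of the saddle point: on average the three forming and breaking bonds stand at 61% of their change in bond order, and this is a late transition state.

How high is the climb? Unless something else is named, barriers are counted from the reactant at its lowest located minimum and given in free energy (low modes after Grimme, 1 atm), in the gas phase, at ωB97M-V/def2-TZVP//B3LYP-D3(BJ)/def2-SVP. The calculation finds a 42.3 kcal/mol barrier in free energy (low modes after Grimme, 1 atm) above the reactant at its lowest located minimum at ωB97M-V/def2-TZVP//B3LYP-D3(BJ)/def2-SVP in the gas phase.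

Where does the step end? It closes with a reaction energy of 3.2 kcal/mol in free energy (low modes after Grimme, 1 atm) between the separate, relaxed molecules of the two sides at ωB97M-V/def2-TZVP//B3LYP-D3(BJ)/def2-SVP in the gas phase.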